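How far does the barrier of this step, `Fc1ccc([C:1]#[N+:8][CH2-:5])cc1.C1CC1[C:4]#[CH:6]>>Fc1ccc([C:1]2=[N:8][CH2:5][CH:6]=[C:4]2C2CC2)cc1`, differ from one level of theory to another?

Begin with the bonds. C1-C4 and C5-C6 have to be made, and neither exists on the left of the arrow. No bond has to be broken outright, but C4-C6 is drawn triple in the alkyne and double in the product: it drops to a double bond, and so does the C1-N8 triple bond.

Now read the two molecules. In the first, C1 carries the fluorophenyl ring, N8 stands between C1 and C5 with the positive formal charge, and C5, a methylene end, carries the negative one. In the second, C4 carries the cyclopropyl group and C6 carries the terminal hydrogen. C1 therefore meets C4, and C5 meets C6. On the right the formal charges are gone, and a ring runs through C1, N8, C5, C6 and C4. The product, `Fc1ccc(C2=NCC=C2C2CC2)cc1`, has a five-membered ring with one nitrogen in it. The fluorophenyl ring and the cyclopropyl group are drawn unchanged on both sides.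

The step drawn here, read from left to right, is a 1,3-dipolar cycloaddition of a nitrile ylide to an alkyne.

The saddle point and the minima on both sides were optimised at B3LYP-D3(BJ)/def2-SVP, and each other level you will meet is a single point on those geometries. A barrier is always a barrier at some level, and that leaves three questions open. How high is the saddle point at the level of the optimisation? What does a new basis set do to that number? What does a new functional do to it? Here the level is B3LYP-D3(BJ)/def2-SVP in the gas phase, energies are told in electronic energy and a barrier is measured from the separated molecules, save where something else is named.

Let us take the shifts before the barriers, going one functional after another and, within each functional, one basis set after another. The first single point keeps the functional of the optimisation and changes the basis set. With B3LYP-D3(BJ)/def2-SVP as the reference, B3LYP-D3(BJ)/def2-TZVP//B3LYP-D3(BJ)/def2-SVP gives a barrier, counted from the separated molecules, that is 1.6 kcal/mol higher, in electronic energy in the gas phase. The next one changes the functional and keeps the basis set of the optimisation. With B3LYP-D3(BJ)/def2-SVP as the reference, ωB97X-D/def2-SVP//B3LYP-D3(BJ)/def2-SVP gives a barrier, counted from the separated molecules, that is 2.3 kcal/mol higher, in electronic energy in the gas phase. The remaining one keeps that second functional and changes the basis set. With B3LYP-D3(BJ)/def2-SVP as the reference, ωB97X-D/6-311+G(d,p)//B3LYP-D3(BJ)/def2-SVP gives a barrier, counted from the separated molecules, that is 3.0 kcal/mol higher, in electronic energy in the gas phase.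

Now the barriers themselves, in the same sequence. For the reference, the calculation gives a 6.1 kcal/mol barrier in electronic energy above the separated molecules at B3LYP-D3(BJ)/def2-SVP in the gas phase. Next comes a 7.7 kcal/mol barrier in electronic energy above the separated molecules at B3LYP-D3(BJ)/def2-TZVP//B3LYP-D3(BJ)/def2-SVP in the gas phase. The third entry is an 8.4 kcal/mol barrier in electronic energy above the separated molecules at ωB97X-D/def2-SVP//B3LYP-D3(BJ)/def2-SVP in the gas phase. The sequence closes with a 9.1 kcal/mol barrier in electronic energy above the separated molecules at ωB97X-D/6-311+G(d,p)//B3LYP-D3(BJ)/def2-SVP in the gas phase.

What of the whole step, from the two molecules on the left to the ring on the right? The reference level has a -91.4 kcal/mol reaction energy in electronic energy between the separate, relaxed molecules of the two sides at B3LYP-D3(BJ)/def2-SVP in the gas phase. Next stands a -85.6 kcal/mol reaction energy in electronic energy between the separate, relaxed molecules of the two sides at B3LYP-D3(BJ)/def2-TZVP//B3LYP-D3(BJ)/def2-SVP in the gas phase. The third entry is a -99.6 kcal/mol reaction energy in electronic energy between the separate, relaxed molecules of the two sides at ωB97X-D/def2-SVP//B3LYP-D3(BJ)/def2-SVP in the gas phase. The sequence closes with a -95.6 kcal/mol reaction energy in electronic energy between the separate, relaxed molecules of the two sides at ωB97X-D/6-311+G(d,p)//B3LYP-D3(BJ)/def2-SVP in the gas phase.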